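The forecaster could see the two drawn structures, the list of bonds that change, and the method to be used. It could see no energy, no length and no charge from the calculation. The reactant is `O[C@H]1C[N:9]2C[C@@H:7]12`, a bicycle in which a three-membered and a four-membered ring share the bond between C7 and N9. The product is `O[C@H]1C[NH+:9]2C[C-:7]12`, with a formal positive charge on N9 and a formal negative charge on C7.

What has to happen? H7 sits on the bridgehead carbon C7. C7-H7 breaks and N9-H7 forms, and nothing else in the skeleton is redrawn. C7 and N9 are bonded to each other, so the three reacting atoms make a ring of three atoms at the saddle point.

How high should the barrier be? The forecaster reasoned that a hydrogen moving between two directly bonded atoms would have to pass through a tight three-centre arrangement with an acute angle at the hydrogen. It reasoned that the hydrogen could not line up with the nitrogen lone pair unless it bent away from the carbon. The forecaster expected the bridgehead carbon to carry the negative charge somewhat better than an ordinary alkyl carbon would. The forecaster thought the hydroxyl group was too distant to take part directly. The product was still expected to lie high above the reactant, and the barrier was expected to stand a little above that reaction energy.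

Where on the path should the saddle point lie? The forecaster inferred from the expected climb that the transition state would look like the product. It should then be late, with the bond to carbon stretched and the bond to nitrogen already fairly short.

What does the geometry look like? In the calculation, the path runs in one stage. The hydrogen starts with C7-H7 measuring 1.09 Å at the reactant end of the path and finishes with N9-H7 measuring 1.02 Å at the product end of the path. Between these ends the calculation gives lengths of 1.23 Å for N9-H7 and 1.36 Å for C7-H7 at the transition state.

How far have the bonds changed there? A convention is needed for this question: the charges are IAO charges and the bond orders are of Wiberg's kind, in the IAO basis, at B3LYP-D3(BJ)/def2-SVP. The calculation gives an N9-H7 bond order of 0.47 at the transition state and a C7-H7 bond order of 0.43. Counted as progress, N9-H7 stands at 51% of its change in bond order, and C7-H7 stands at 55% of its change in bond order. Over both bonds, the two forming and breaking bonds have made 53% of their change in bond order on average, and the calculation assigns a synchronicity of 0.97 at the transition state.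

Where does the charge go? At the start the calculation finds -0.06 e on C7 at the reactant end of the path, 0.14 e on H7 and -0.30 e on N9. At the saddle point it finds -0.24 e on C7 at the transition state, 0.24 e on H7 and -0.27 e on N9.

What does the step cost? For the energies, the level is ωB97M-V/def2-TZVP//B3LYP-D3(BJ)/def2-SVP in the gas phase and the energies are given in electronic energy, unless something else is named; a barrier is counted from the minimum at the reactant end of the path. The calculation gives a reaction energy of 45.1 kcal/mol in electronic energy between the minima at the two ends of the path at ωB97M-V/def2-TZVP//B3LYP-D3(BJ)/def2-SVP in the gas phase. For the climb to the saddle point it gives a barrier of 61.7 kcal/mol in electronic energy above the minimum at the reactant end of the path at ωB97M-V/def2-TZVP//B3LYP-D3(BJ)/def2-SVP in the gas phase.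

Now the guesses, one at a time. On the forming bond: the blind forecast of 1.22 Å for N9-H7 at the transition state came out 0.01 Å too short, which counts as a hit. On the breaking bond: the forecast of 1.38 Å for C7-H7 came out 0.02 Å too long, which counts as a hit. On the place of the saddle point along the path: the blind forecast that the transition state would be late does not hold: this is a central transition state. On the height: the blind forecast of 58.0 kcal/mol for the barrier in electronic energy above the minimum at the reactant end of the path at ωB97M-V/def2-TZVP//B3LYP-D3(BJ)/def2-SVP in the gas phase came out 3.7 kcal/mol too low.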